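`C[CH:6]=[N+:5]=[N-:2].c1cncc(C[C:3]#[CH:4])c1`

Two new bonds have to be made, C6-C3 and N2-C4, in the reaction `C[CH:6]=[N+:5]=[N-:2].c1cncc(C[C:3]#[CH:4])c1>>C[C@@H:6]1[N:5]=[N:2][CH:4]=[C:3]1Cc1cccnc1`. As drawn, from left to right, this step is a 1,3-dipolar cycloaddition of a diazo compound to an alkyne. The diazo compound `C[CH:6]=[N+:5]=[N-:2]` has C6 joined to a methyl group, one hydrogen and N5, and N5 is joined in turn to the terminal N2. N5 bears the formal positive charge and N2 the formal negative charge. The alkyne `c1cncc(C[C:3]#[CH:4])c1` has C3 and C4 joined by a triple bond; C4 carries one hydrogen, and C3 carries the methylene group that leads to the pyridine ring. The new bonds join the two molecules at both ends: C6 goes to C3, the carbon with the methylene group, and N2 goes to C4, the carbon with the hydrogen. The product `C[C@@H:6]1[N:5]=[N:2][CH:4]=[C:3]1Cc1cccnc1` holds a five-membered ring with two adjacent nitrogen atoms, and the ring runs through C6, N5, N2, C4 and C3. C6-N5 drops to a single bond there, C3-C4 is drawn as a double bond, and the formal charges on N5 and N2 are gone from the drawing. C6 keeps its methyl group and its hydrogen, C4 keeps its hydrogen, and C3 keeps the methylene group with the pyridine ring.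

The step can now be followed from the reactant end. From here on, the level is B3LYP-D3(BJ)/def2-SVP in the gas phase, the energies are given in electronic energy and a barrier is counted from the complex of the two partners, unless something else is named, and bond orders are Wiberg bond orders in the IAO basis. The path has a single stage. The pairs of atoms to look at are C6 with C3 and N2 with C4: 3% into the stretch of the path in which the bonds change, the electronic energy at B3LYP-D3(BJ)/def2-SVP in the gas phase stands at 9.4 kcal/mol above the complex of the two partners; C6-C3 is 2.65 Å long (bond order 0.06), N2-C4 is 2.59 Å long (0.06). Where does the transition state lie? The transition state comes at 32% of the stretch of the path in which the bonds change. How high is the barrier there? The calculation gives a 17.2 kcal/mol barrier in electronic energy above the complex of the two partners at B3LYP-D3(BJ)/def2-SVP in the gas phase. Beside it stands a 19.2 kcal/mol barrier in electronic energy above the complex of the two partners at ωB97M-V/def2-TZVP//B3LYP-D3(BJ)/def2-SVP in the gas phase. How far have the two forming bonds come at the transition state? At the transition state the two forming bonds stand, on average, at 26% of their change in bond order; under 40% counts as early and over 60% as late, so it is early; the per cent of the stretch measures something else, the place on the way. Attention then returns to C6-C3 and N2-C4: 76% into the stretch of the path in which the bonds change, the electronic energy at B3LYP-D3(BJ)/def2-SVP in the gas phase stands at 17.5 kcal/mol below the complex of the two partners; C6-C3 is 1.71 Å long (bond order 0.88), N2-C4 is 1.88 Å long (0.78). The path goes on beyond the point at 76% of that stretch: the energy there is still 32.7 kcal/mol above the minimum at the product end of the path. The whole step comes out with a reaction energy of -50.2 kcal/mol in electronic energy between the minima at the two ends of the path at B3LYP-D3(BJ)/def2-SVP in the gas phase.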